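Start with what sits around the reacting atoms in `[N-:7]=[N+:1]=[N:9][C:5](=O)[c:4]1cccc(Oc2ccccc2)c1`. C5 is a carbonyl carbon with three neighbours: its oxygen, the ring carbon C4 and the azide nitrogen N9. The azide is the chain N9, N1, N7, drawn with double bonds N9-N1 and N1-N7, a formal plus charge on N1 and a formal minus charge on N7. C4 belongs to a benzene ring, and both ring neighbours of C4 bear only hydrogen. A phenoxy group sits on that ring, meta to C4. The whole step as drawn: `O=[C:5]([N:9]=[N+:1]=[N-:7])[c:4]1cccc(Oc2ccccc2)c1>>[N:7]#[N:1].O=[C:5]=[N:9][c:4]1cccc(Oc2ccccc2)c1`. The step drawn here, read from left to right, is a Curtius rearrangement.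

One molecule goes in and two come out, with no other reagent drawn. Two bonds break, one forms, and two others change their order. N9-N1 breaks, and N1 and N7 leave as dinitrogen, `[N:7]#[N:1]`, in which N1-N7 rises to a triple bond. C4-C5 breaks, which takes the aryl ring off the carbonyl carbon. C4-N9 forms, a new bond between that ring and the nitrogen. C5-N9 rises to a double bond. The other product is the isocyanate `O=[C:5]=[N:9][c:4]1cccc(Oc2ccccc2)c1`: N9 now bears the aryl ring, C5 bears only N9 and its oxygen, each through a double bond, and the formal charges of the azide are gone. The phenoxy group and both benzene rings are drawn alike on the two sides.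

Both barriers are electronic energies in the gas phase, counted from the reactant at its lowest located minimum, on geometries from B3LYP-D3(BJ)/def2-SVP. At B3LYP/def2-SVP this step's barrier is 40.4 kcal/mol, at B3LYP-D3(BJ)/def2-SVP 40.8 kcal/mol: a move by +0.4 kcal/mol. That move has a median of +0.3 kcal/mol in its class (203 steps computed alike) and runs from -0.2 kcal/mol to +0.6 kcal/mol in eight of ten: this step lies inside that span. A small median move, +0.3 kcal/mol: on a next step of this class computed alike allow for 0.5 kcal/mol around the barrier at B3LYP/def2-SVP with the median added: so near the sum came to the barrier at B3LYP-D3(BJ)/def2-SVP in eight of ten or more of these steps. For this step the sum is 40.7 kcal/mol and the barrier at B3LYP-D3(BJ)/def2-SVP 40.8 kcal/mol: 0.1 kcal/mol apart, within the allowance. This step's barrier is better taken from ωB97M-V/def2-TZVP, which on the same geometries gives 31.7 kcal/mol.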